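`C[C:2](=[CH2:9])[C:3](c1ccc(Br)cc1)=[N+:8]=[N-:5]`

The diazo carbon C3 bears a para-bromophenyl group and is bonded to C2, which carries a methyl group and, by a double bond, the terminal methylene carbon C9: `C[C:2](=[CH2:9])[C:3](c1ccc(Br)cc1)=[N+:8]=[N-:5]>>C[C:2]1=[C:3](c2ccc(Br)cc2)[N:8]=[N:5][CH2:9]1`. The step drawn here, read from left to right, is a 1,5-electrocyclisation of a vinyldiazo compound to a 3H-pyrazole. The reactant is an open chain of five atoms, C9, C2, C3, N8 and N5, with a formal positive charge on the inner nitrogen N8 and a formal negative charge on the terminal nitrogen N5. The two ends of this chain are the methylene carbon C9 and the nitrogen N5. The one bond drawn as new is C9-N5, and it closes the chain into a five-membered ring of three carbons and two nitrogens. C9-C2 and C3-N8 drop to single bonds, and C2-C3 rises to a double bond. The product is drawn as a neutral molecule with formal charges on neither nitrogen, and C9 is now a ring methylene bonded to both C2 and N5. Counted from the reactant at its lowest located minimum: electronic energies, gas phase, geometries from B3LYP-D3(BJ)/def2-SVP throughout. This step's barrier reads 23.8 kcal/mol at B3LYP-D3(BJ)/def2-SVP and 24.1 kcal/mol at B3LYP-D3(BJ)/def2-TZVP, a move by +0.3 kcal/mol. For that change the class's median is +0.1 kcal/mol over 99 steps computed alike; eight of ten lie between -0.5 kcal/mol and +0.4 kcal/mol; this step lies inside that span. The class's median move is small, +0.1 kcal/mol, so it is the allowance that counts; on a next step computed alike the B3LYP-D3(BJ)/def2-SVP barrier and the class's median together estimate the barrier that B3LYP-D3(BJ)/def2-TZVP would give, allowance 0.6 kcal/mol: the sum lay that near in eight of ten or more of the steps counted. This step itself: 23.8 kcal/mol at B3LYP-D3(BJ)/def2-SVP against 24.1 kcal/mol at B3LYP-D3(BJ)/def2-TZVP, 0.3 kcal/mol apart; with the median added 23.9 kcal/mol, 0.2 kcal/mol apart: within the allowance. This step belongs to the 99 steps counted.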